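In `CC(=O)c1ccc([SiH2:7][CH2:4]/[CH:2]=[CH:9]/C)cc1>>CC(=O)c1ccc([SiH2:7][C@@H:9](C)[CH:2]=[CH2:4])cc1`, Si7-C9 forms and Si7-C4 breaks: what has to change at the other labelled atoms, and what barrier does the step carry?

As drawn, from left to right, this step is a 1,3-silyl shift of an allylsilane.

The reactant and the product are isomers: each is a single molecule, and each holds the same atoms. Start at silicon. In the reactant, Si7 carries two hydrogens, a benzene ring and the methylene carbon C4. The ring bears an acetyl group para to silicon; neither the ring nor the acetyl group holds a labelled atom, and both stand unchanged on the two sides of the arrow. From C4 the chain runs to C2, and C2 is joined to C9 by a double bond drawn trans. C9 bears a methyl group and one hydrogen, C2 bears one hydrogen, and C4 bears two. The three carbons C4, C2 and C9 thus form an allyl unit with silicon on its saturated end, C4, and the methyl group on its other end, C9. No atom of the reactant is a stereocentre. Two other bonds change in the same step: C4-C2 rises to a double bond and C2-C9 drops to a single bond. No hydrogen changes its atom, and the two hydrogens on Si7 stay there. What is new in the product `[CH2:4]=[CH:2][C@H:9](C)[SiH2:7]c1ccc(C(C)=O)cc1` is the bond from silicon to C9, which makes C9 a stereocentre, drawn with one defined configuration and bearing Si7, the methyl group, one hydrogen and C2, and a terminal double bond with C4 as its methylene end.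

Both barriers count from the reactant at its lowest located minimum, at B3LYP-D3(BJ)/def2-SVP in the gas phase, with geometries and harmonic frequencies of that level; in this class one molecule passes through the saddle point. Added here is the change in zero-point energy, the energy that a molecule's vibrations keep even at absolute zero. A correction of -0.9 kcal/mol leads from 48.8 kcal/mol in electronic energy to 47.9 kcal/mol with zero-point energy. 145 reactions of the class are counted: their median correction is -1.1 kcal/mol, and four of five run from -1.3 kcal/mol to -0.9 kcal/mol. Among these reactions a correction of -1.1 kcal/mol brought the electronic barrier to the one with zero-point energy, within a margin of 0.2 kcal/mol, in at least four cases in five. What the median correction gives here, 47.7 kcal/mol, misses the computed 47.9 kcal/mol by 0.2 kcal/mol: inside the margin.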